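Let us put the step on the board: `c1c(/[CH:11]=[N:7]/c2ccc(F)cc2)ccc(Nc2nncs2)c1.[C:9]([OH:6])([C@H]1[N:4](CCC1)[C:10]1=[CH:8]COCC1)=O>>[C@@H]1([C:9]([O-:6])=O)CCC/[N+:4]1=[C:10]1\[C@@H:8](COCC1)[C@H:11]([NH:7]c1ccc(cc1)F)c1ccc(Nc2nncs2)cc1`. On the left, C11 carries a hydrogen and an aryl ring with a thiadiazolylamino group at its para position. C11 is double-bonded to N7, which bears a para-fluorophenyl group. In the partner, C8 carries one hydrogen and is double-bonded to C10, and a methylene group attached to the ring oxygen stands next to C8. C10 is bonded to N4, the proline nitrogen. The carboxylic acid, with O6 and H6, sits on the ring carbon next to N4.

As drawn, the step is an addition of a proline enamine to an imine.

Between the two sides C11-C8 forms, N7-H6 forms and H6-O6 breaks. C10-C8 falls to a single bond, N4-C10 becomes a double bond and N7-C11 turns into a single bond. The product carries a formal plus charge on N4 and a formal minus charge on O6.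

What would we expect from these structures? The forecaster expected the acid to activate the imine inside a compact cyclic transition state. The forecaster argued that charge separation should be costly in the gas phase, so that the proton transfer would have to run in step with the new carbon-carbon bond. The forecaster judged the imine to be only moderately electrophilic and the enamine fairly nucleophilic. The forecaster reasoned that attraction between the two partners would offset much of the intrinsic barrier. The forecaster assumed that electronic energy would carry no entropy penalty. The saddle point was expected to lie above the separated molecules. The forecaster reasoned that turning two pi bonds into a carbon-carbon sigma bond should pay, and that moving the proton should give some of this back. The tight ion pair should recover part of that cost, and the net step should be downhill.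

One convention for the board: the scale is gas-phase electronic energy, from the isolated molecules, except where stated. Both geometries and energies come from a neural network potential, OrbMol v2.

For the saddle point we write down a barrier that comes to 3.0 kcal/mol above the separated molecules, in electronic energy. The blind forecast of 6.0 kcal/mol for the barrier in electronic energy above the isolated molecules turned out 3.0 kcal/mol too high. The path started from a single initial conformer.

Next we change the kind of energy. The treatment of low modes after Grimme gives each vibration an entropy between that of a harmonic oscillator and that of a free rotor, closer to the rotor the softer the vibration, and it keeps zero-point energy and enthalpy harmonic. The barrier measured from the separated molecules grows by 17.6 kcal/mol once free energy (1 atm, 298 K, low modes after Grimme) takes the place of electronic energy. On the board this stands as a barrier that comes to 20.6 kcal/mol above the isolated molecules, in free energy.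

The next question is where we count from. From the complex of both partners the electronic barrier is 15.1 kcal/mol higher than from the isolated molecules. We now have a barrier that comes to 18.1 kcal/mol above the partners' complex, in electronic energy. Beside it we write a barrier that comes to 20.1 kcal/mol above the complex of both partners, in free energy.

Where does the step lead? We note a -10.8 kcal/mol reaction energy between the separated, relaxed molecules of the two sides, in electronic energy. The blind guess of -9.0 kcal/mol for the reaction energy in electronic energy between the separated, relaxed molecules of the two sides was 1.8 kcal/mol too high. The step also has a 4.3 kcal/mol reaction energy from the first minimum to the last (a count that starts at the reactant complex), in electronic energy. The potential approximates ωB97M-V in def2-TZVPD. To match DFT on similar steps, the energy of the saddle point was lowered by three tenths of a kcal/mol. Zero-point energy is missing from the electronic energies, and a hydrogen moves in this step.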